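Start with the groups around the reacting atoms in the drawing: `CC(C)O[C:8](=[O:9])[CH2:2][SiH:5](C)C>>CC(C)O[C:8]([O:9][SiH:5](C)C)=[CH2:2]`. As drawn, from left to right, this step is a 1,3-shift of a silyl group from carbon to oxygen.

The reactant is an isopropyl ester whose acid part carries a dimethylsilyl group on the carbon next to the carbonyl. C8 is the carbonyl carbon: it holds O9 by a double bond, and by single bonds it holds C2 and the ester oxygen that carries the isopropyl group. C2 is a methylene carbon with two hydrogens, and it stands between C8 and the silicon, Si5. Si5 bears one hydrogen and two methyl groups besides its bond to C2. O9 is bonded to C8 alone and has no bond to silicon in the reactant. The isopropyl group and its oxygen lie outside the bonds that change, and they stay on C8 from one side of the arrow to the other. So do the hydrogen and the two methyl groups on Si5, each still on silicon, and the two hydrogens on C2.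

Four bonds change, all among four atoms. Si5-O9 forms. Si5-C2 breaks. C2-C8 rises to a double bond. C8-O9 drops to a single bond. No atom enters or leaves, and the product is an isomer of the reactant.

New in the product are the silicon-oxygen bond and the carbon-carbon double bond: C2 is now a methylene end, and C8 bears two singly bonded oxygens, O9 with the dimethylsilyl group and the isopropyl oxygen.

Counted from the reactant at its lowest located minimum: electronic energies, gas phase, geometries from B3LYP-D3(BJ)/def2-SVP throughout. From B3LYP-D3(BJ)/def2-SVP to B3LYP-D3(BJ)/def2-TZVP this step's barrier goes from 37.8 kcal/mol to 36.3 kcal/mol: by -1.5 kcal/mol. Over 118 steps of the class, computed alike, that change has a median of -1.6 kcal/mol; its middle eight tenths run from -2.1 kcal/mol to -1.2 kcal/mol: this step lies inside that span. In eight of ten or more of these steps the class's median, added to the barrier at B3LYP-D3(BJ)/def2-SVP, gave the barrier at B3LYP-D3(BJ)/def2-TZVP to within 0.5 kcal/mol: on a next step of the class computed alike allow for that much. This step's own sum, 36.2 kcal/mol, misses its barrier at B3LYP-D3(BJ)/def2-TZVP by 0.1 kcal/mol: within the allowance; without the median added the miss is 1.5 kcal/mol; this step is one of the 118 steps counted.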